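The diazo compound `CC[CH:8]=[N+:5]=[N-:4]` carries an ethyl group on C8, and C8 is joined through N5 to the terminal nitrogen N4. In the acrylamide `[CH2:9]=[CH:2]C(N)=O` the amide group sits on C2, while C9 is an unsubstituted methylene end. The labelled reaction is `CC[CH:8]=[N+:5]=[N-:4].NC(=O)[CH:2]=[CH2:9]>>CC[C@@H:8]1[N:5]=[N:4][CH2:9][C@H:2]1C(N)=O`.

Which bonds must change? C8-C2 forms and N4-C9 forms, and the product `CC[C@@H:8]1[N:5]=[N:4][CH2:9][C@H:2]1C(N)=O` is a five-membered ring with two adjacent nitrogen atoms. C2-C9 and C8-N5 each drop to a single bond. The ethyl group and the amide group end up on neighbouring ring carbons.

How high would one place the climb from the structures alone? The forecaster reasoned that the diazo carbon is the electron-rich end and that the amide carbonyl pulls density away from the methylene end of the alkene. It reasoned that the natural pairing would join the diazo carbon to C9, so that the pairing with C2 should be the less polarized one. The forecaster thought that the reactive diazo unit and the activated alkene should still keep the barrier from growing large. For the reaction energy, the forecaster reasoned that two pi bonds would be traded for two sigma bonds, so the ring closure should release much energy.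

Before any energy, the convention: the level is ωB97M-V/def2-TZVP//B3LYP-D3(BJ)/def2-SVP in the gas phase and the energies are given in electronic energy, unless something else is named; a barrier is counted from the separated molecules.

What does the saddle point, a ring of five reacting atoms with the amide carbonyl s-trans to the reacting C2-C9 double bond, cost? The calculation finds a barrier in electronic energy above the separated molecules at ωB97M-V/def2-TZVP//B3LYP-D3(BJ)/def2-SVP in the gas phase that comes to 9.7 kcal/mol. The blind forecast of 13.0 kcal/mol for the barrier in electronic energy above the separated molecules at ωB97M-V/def2-TZVP//B3LYP-D3(BJ)/def2-SVP in the gas phase lies 3.3 kcal/mol over the calculated value.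

And the other side of the path? The product side lies at a -42.2 kcal/mol reaction energy in electronic energy between the separate, relaxed molecules of the two sides at ωB97M-V/def2-TZVP//B3LYP-D3(BJ)/def2-SVP in the gas phase. On that quantity, the blind forecast of -40.0 kcal/mol for the reaction energy in electronic energy between the separate, relaxed molecules of the two sides at ωB97M-V/def2-TZVP//B3LYP-D3(BJ)/def2-SVP in the gas phase lies 2.2 kcal/mol over the calculated value.

From where else can the count start? The two partners form a complex, and from it the same saddle point has a barrier in electronic energy above the complex of the two partners at ωB97M-V/def2-TZVP//B3LYP-D3(BJ)/def2-SVP in the gas phase that comes to 13.3 kcal/mol.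

What do other levels make of the same geometries? Side by side, on the geometries optimised at B3LYP-D3(BJ)/def2-SVP, the saddle point's and those of the minima on both sides, the barrier in electronic energy above the separated molecules in the gas phase comes to 6.6 kcal/mol at B3LYP-D3(BJ)/def2-SVP, 7.4 kcal/mol at M06-2X/6-31G(d), 5.5 kcal/mol at PBE0-D3(BJ)/def2-SVP, 9.9 kcal/mol at ωB97X-D/6-311+G(d,p) and 9.7 kcal/mol at ωB97M-V/def2-TZVP. Against the geometry's own level, going from B3LYP-D3(BJ)/def2-SVP to M06-2X/6-31G(d)//B3LYP-D3(BJ)/def2-SVP, in electronic energy in the gas phase, moves the barrier, counted from the separated molecules, by 0.8 kcal/mol, which counts as about the same. For the range-separated functional, going from B3LYP-D3(BJ)/def2-SVP to ωB97X-D/6-311+G(d,p)//B3LYP-D3(BJ)/def2-SVP, in electronic energy in the gas phase, raises the barrier, counted from the separated molecules, by 3.3 kcal/mol.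

What does a surrounding medium do? For toluene, going from the gas phase to the SMD (solvation model based on density) continuum model of toluene at B3LYP-D3(BJ)/def2-SVP, in electronic energy, moves the barrier, counted from the separated molecules, by 0.9 kcal/mol, which counts as about the same. For acetonitrile, going from the gas phase to the SMD (solvation model based on density) continuum model of acetonitrile at B3LYP-D3(BJ)/def2-SVP, in electronic energy, raises the barrier, counted from the separated molecules, by 1.4 kcal/mol.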